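The reactant side as drawn is an open chain. An imidate carbon carries an imine nitrogen with its hydrogen, a methylene link to a second imine carbon that bears a hydroxymethyl group, and an oxygen. That oxygen is joined to a carbon drawn with a negative formal charge, which is doubly bonded to a positively charged amino nitrogen.

`[H]/N=[C:5](/C/C(CO)=N\[H])[O:3][C-:8]=[NH2+:9]>>[H]/N=[C:5](/C/C(CO)=N\[H])[C:8](=[O:3])[NH2:9]`

In the step C8-C5 forms and C5-O3 breaks, and the product as drawn holds a primary amide group.

In the order reactant end of the path, transition state, product end, the bonds that change have these Wiberg orders (IAO basis, at B3LYP-D3(BJ)/def2-SVP): C8-C5 0.00, 0.56, 0.91; C5-O3 0.99, 0.65, 0.07; C8-N9 1.56, 1.46, 1.25; C8-O3 1.13, 1.30, 1.71.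

At the transition state C8, C5 and O3 form a ring of three atoms, while the bond C8-N9 lies outside that ring. C8-C5 joins the carbon drawn as an anion to the imidate carbon, and C5-O3 is the link between that imidate carbon and the oxygen; among the bonds that form or break the one furthest along at the transition state is C8-C5, which forms, at 61% of its change in bond order; the one least far along is C5-O3, which breaks, at 37%.

A synchronicity of 1 would mean that the bonds that form or break (C8-C5 and C5-O3) have all gone through the same share of their change in bond order at the transition state; it is 0.76, and the bonds that only change their order are not counted in it.

Again reactant end, transition state, product end of the path: the labelled atoms' IAO charges, at B3LYP-D3(BJ)/def2-SVP, in e: N9 -0.37, -0.39, -0.48; C8 -0.03, 0.18, 0.40; C5 0.38, 0.34, 0.15; O3 -0.29, -0.36, -0.48.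

C8 is the carbon between the oxygen O3 and the amino nitrogen N9, drawn with a negative formal charge in the reactant and as the carbonyl carbon of the amide group in the product. In the calculation, on the way to the transition state C8 has become more positive by 0.21 e: the largest such shift among the labelled atoms.

Most of the shift in charge on the labelled atoms comes after the transition state.

The Wiberg orders of an atom's own changing bonds, summed at the reactant end of the path, then at the transition state, then at the product end: C8 (C8-C5, C8-N9 and C8-O3): 2.69, 3.32, 3.87, with a value at the transition state that is neither its lowest nor its highest by as much as 0.10.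

For the migration of C5 from O3 to C8 the calculation gives a barrier of 28.9 kcal/mol in electronic energy above the minimum at the reactant end of the path at ωB97M-V/def2-TZVP//B3LYP-D3(BJ)/def2-SVP in the gas phase.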